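`C[CH:2]=[C:9]=O.Fc1cc(F)cc([CH:6]=[O:4])c1>>C[C@H:2]1[C:9](=O)[O:4][C@@H:6]1c1cc(F)cc(F)c1`

`C[CH:2]=[C:9]=O.COC(OC)[CH:6]=[O:4]>>COC(OC)[C@H:6]1[C@H:2](C)[C:9](=O)[O:4]1`

The pair shown is made of two reactions of a single class: from left to right as drawn, a [2+2] cycloaddition of a ketene with a carbonyl compound to a beta-lactone each time.

The ketene is the same in both: `C[CH:2]=[C:9]=O`, with a methyl group on C2, stands on the left-hand side of the 3,5-difluorophenyl member and of the dimethoxymethyl member. Its partner on that side is an aldehyde each time, with C6 as the carbonyl carbon and O4 as the carbonyl oxygen: `Fc1cc(F)cc([CH:6]=[O:4])c1` in the 3,5-difluorophenyl member, `COC(OC)[CH:6]=[O:4]` in the dimethoxymethyl member. The right-hand side of each reaction is a single molecule, a lactone with a four-membered ring. That side has two bonds the left-hand side lacks, C2-C6 and C9-O4, and they tie the ketene and the aldehyde into the ring. Nothing breaks outright: as drawn, C2-C9 drops to a single bond, and C6-O4 drops to a single bond. The one group changed from member to member is the one on C6: a 3,5-difluorophenyl group in one, a dimethoxymethyl group in the other. On the left-hand side it sits directly on the aldehyde carbon C6. On the right-hand side it sits on that same atom, now a ring carbon joined to C2 and O4.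

A difference of 1.0 kcal/mol or less is too close to call; above that, the lower reaction energy is the more negative or less positive one; one definition serves both members: right-hand side less left-hand side, taken between the separate, relaxed molecules of the two sides; structures are not part of the comparison: reactants and products are those optimised at B3LYP-D3(BJ)/def2-SVP for both levels; gas phase and electronic energy are common to the four reaction energies.

The 3,5-difluorophenyl member's reaction energy at B3LYP-D3(BJ)/def2-SVP amounts to -30.4 kcal/mol, the dimethoxymethyl member's to -39.2 kcal/mol; the difference comes to 8.8 kcal/mol, and the lower value belongs to the dimethoxymethyl member.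

At ωB97M-V/def2-TZVP the reaction energy of the 3,5-difluorophenyl member is -32.4 kcal/mol and that of the dimethoxymethyl member -39.3 kcal/mol: the dimethoxymethyl member is lower in reaction energy by 6.9 kcal/mol.

Subtracting the 3,5-difluorophenyl member's reaction energy from the dimethoxymethyl member's gives the energy of a formal exchange: the dimethoxymethyl member's reaction forwards, the 3,5-difluorophenyl member's backwards.

Between B3LYP-D3(BJ)/def2-SVP and ωB97M-V/def2-TZVP the shifts in reaction energy are -2.0 kcal/mol for the 3,5-difluorophenyl member, -0.1 kcal/mol for the dimethoxymethyl member: the difference goes from -8.8 kcal/mol to -6.9 kcal/mol, a change of 1.9 kcal/mol.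

In this class, where 461 pairs of 357 reactions are counted, the median sizes are 0.8 kcal/mol for the shift of a reaction energy and 0.4 kcal/mol for the change of a difference; in eight pairs out of ten the change stays at 0.9 kcal/mol or less; a lower member can be named at B3LYP-D3(BJ)/def2-SVP in 393 pairs: at ωB97M-V/def2-TZVP the same member is lower in 382, the other in none, and the call is too close in 11; this pair is part of that count.

Looking ahead to the next pair of this class, the difference at B3LYP-D3(BJ)/def2-SVP is kept as the estimate at ωB97M-V/def2-TZVP, with 0.9 kcal/mol either way covering eight cases out of ten; in 382 of the 393 ranked pairs the lower member stays the same; for a single reaction energy the median shift is 0.8 kcal/mol, two times the difference's 0.4 kcal/mol or more; whether either level is right in itself, these counts do not say.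

This pair's own difference changes by 1.9 kcal/mol between the two settings, outside the rule's 0.9 kcal/mol; the dimethoxymethyl member stays the lower member, at B3LYP-D3(BJ)/def2-SVP and at ωB97M-V/def2-TZVP.

How often such an estimate holds was counted on some computed cases of the class; for further cases it may hold less often.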